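Which groups sit on the reacting atoms of `COC[C@@H:2]([CH:3]=[CH2:9])[N+:6](C)(C)[O-:1]>>COC/[CH:2]=[CH:3]\[CH2:9][O:1][N:6](C)C`? N6 carries two methyl groups, a formal positive charge and O1, which bears a formal negative charge. The reactant is neutral overall, with its two formal charges on neighbouring atoms. C2, bonded to N6, is a stereocentre that also bears one hydrogen, a methoxymethyl group and C3. C3 is double-bonded to C9, a methylene end.

As drawn, from left to right, this step is a [2,3]-Meisenheimer rearrangement of an allylic amine oxide.

Which bonds change between these labelled atoms? C9-O1 forms, and C2-N6 breaks. C3-C2 rises to a double bond. C9-C3 drops to a single bond.

What do the reacting atoms carry in the product? O1 stands between C9 and N6, and neither O1 nor N6 has a formal charge. C9 is a methylene carbon bonded to O1 and C3. C2 is an alkene carbon with no stereocentre, and the double bond is drawn with the methoxymethyl group and C9 cis to each other.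

Each barrier stands above the reactant at its lowest located minimum; barriers are told in electronic energy, at B3LYP-D3(BJ)/def2-SVP; no structure was relaxed in a solvent model: each such model acts on the gas-phase geometries as they are.

In the gas phase this step's barrier is 14.7 kcal/mol; in a conductor-like polarizable continuum model of toluene it is 16.8 kcal/mol, a shift of +2.1 kcal/mol with the change of medium.

Among the steps counted for the class, 91 in all, the barrier shifts by a median of +2.4 kcal/mol, in eight of ten steps by +1.1 kcal/mol to +3.1 kcal/mol; this step, itself counted, lies within that span.

With a further step of the class in view, to get the barrier in the conductor-like model of toluene, add 2.4 kcal/mol to the one in the gas phase, plus or minus 1.3 kcal/mol, the span's greatest distance from the median; the margin tells how well the one medium's barrier can stand in for the other's, nothing on the continuum model's accuracy; more than half of the median shift is margin here (1.3 kcal/mol of 2.4 kcal/mol): the direction carries to a further step, the size much less so.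

This step's barrier by the rule is 14.7 kcal/mol plus 2.4 kcal/mol, which is 17.1 kcal/mol; the calculation in the conductor-like model of toluene gives 16.8 kcal/mol, a distance of 0.3 kcal/mol, inside the margin; without the 2.4 kcal/mol of the rule the gap is 2.1 kcal/mol. B3LYP-D3(BJ)/def2-SVP puts this step's gas-phase barrier too low: on the same geometries ωB97M-V/def2-TZVP gives 25.1 kcal/mol.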